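`CC(C)[C:8](=[O:6])[CH2:9][Si:5](C)(C)C`

Start with two bonds, Si5-O6 and Si5-C9, and read them off the reaction as drawn: `CC(C)[C:8](=[O:6])[CH2:9][Si:5](C)(C)C>>CC(C)[C:8]([O:6][Si:5](C)(C)C)=[CH2:9]`. As drawn, from left to right, this step is a 1,3-shift of a silyl group from carbon to oxygen.

Take the left side, `CC(C)[C:8](=[O:6])[CH2:9][Si:5](C)(C)C`. What is this molecule? It is a ketone. C8 is the carbonyl carbon, double-bonded to O6, and it carries an isopropyl group on one side and the methylene carbon C9 on the other. C9 in turn carries the trimethylsilyl group through Si5. So the silicon stands on the carbon next to the carbonyl, and O6, at the end of that carbonyl, has C8 as its one neighbour.

Now the right side, `[CH2:9]=[C:8]([O:6][Si:5](C)(C)C)C(C)C`. What do you see there? A silyl enol ether. O6 now has two neighbours, C8 and Si5. C9 has become a methylene end, double-bonded to C8, and it carries two hydrogens and nothing else. The isopropyl group stands on C8 as before. Count the atoms on the two sides and you find the same ones, so the two molecules are isomers: nothing enters and nothing leaves.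

Which bonds change, then? Si5-O6 forms. Si5-C9 breaks. C9-C8 rises to a double bond. C8-O6 drops to a single bond. That is one bond formed, one broken, and two that change their order, and those two both meet at C8. Four atoms carry all of this: Si5, O6, C8 and C9.

And what stays put at those atoms? Si5 keeps its three methyl groups from left to right, and what it exchanges is its fourth partner, C9 for O6. C8 has three neighbours on both sides: O6, C9 and the central carbon of the isopropyl group, which bears two methyl groups and a hydrogen. C9 keeps its two hydrogens throughout.

How far a bond has come means the share that it has made of its change in Wiberg bond order between the path's two ends; energies are electronic, at B3LYP-D3(BJ)/def2-SVP, in the gas phase, counted from the minimum at the reactant end of the path. 33.3 kcal/mol up to the saddle point, -8.6 kcal/mol from end to end of the path. The saddle point has Si5-O6 at 1.98 Å (bond order 0.40) and Si5-C9 at 2.29 Å (bond order 0.36). The 56 steps of its class, computed alike, have a median of 54% for how far the two forming and breaking bonds have come at the saddle point, and eight of ten lie between 52% and 55%; here it is 54% on the mean: this step lies at that median. Cut in two at their median reaction energy, -7.7 kcal/mol, these steps stand so: the more downhill half has its saddle points at a median of 54%, the other half at 54%: within a point of each other: in this class the two halves do not part; this step is of the more downhill half. Beside two other classes computed alike, from the most downhill on, each with its median reaction energy and the median of how far the bonds have come at its saddle points: a loss of carbon dioxide from a dioxazolone to an isocyanate (the Lossen type), 206 steps: -46.1 kcal/mol, 45%; this step's class, 56 steps: -7.7 kcal/mol, 54%; a [1,5]-sigmatropic shift of a silyl group around a cyclopentadiene ring, 209 steps: +1.8 kcal/mol, 51%. In this step's class the bonds have come within 2 points of the class's median in eight of ten or more of the steps: so much to allow for on a next step of the class.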